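Student: I have a sulfur compound and an alkene that carries an aldehyde group; what happens between them along the reaction path, and how high is the climb?

Tutor: Let us begin at the reactant end of the path and read the structures as drawn: `COC(=O)C[C:3]#[N+:7][S-:8].C[C:4](C=O)=[CH2:5]>>COC(=O)C[C:3]1=[N:7][S:8][CH2:5][C@:4]1(C)C=O`. On the left stands `COC(=O)C[C:3]#[N+:7][S-:8]`. Read it as a chain: an ester group, a methylene carbon, then C3, joined by a triple bond to N7. N7 carries a formal positive charge and is bonded to S8, which carries a formal negative charge. Its partner is `[CH2:5]=[C:4](C)C=O`, in which C4 bears a methyl group and an aldehyde group and is double-bonded to the methylene carbon C5.

The step drawn here, read from left to right, is a 1,3-dipolar cycloaddition of a nitrile sulfide to an alkene.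

Now compare the two sides of the drawing. Two bonds form, C3-C4 and S8-C5. C4-C5 drops to a single bond, and C3-N7, drawn triple on the left, is drawn double on the right. Go round the new connections: from C3 to N7, on to S8, on to C5, on to C4 and back to C3. The product `COC(=O)C[C:3]1=[N:7][S:8][CH2:5][C@:4]1(C)C=O` holds a five-membered ring. Its quaternary carbon C4 carries the methyl and aldehyde groups, and the side chain with the ester group stays on C3.

Three questions are open. Where on the path does the transition state lie? Do the two new bonds change together or one after the other? And how high is the barrier?

Two conventions are needed for what comes. The level is B3LYP-D3(BJ)/def2-SVP in the gas phase and the energies are given in electronic energy, unless something else is named; a barrier is counted from the complex of the two partners. Also, by bond order is meant the Wiberg bond order in the IAO basis, by charge the IAO charge.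

The things to watch are the two gaps, the one between C3 and C4 and the one between S8 and C5. 1% into the stretch of the path in which the bonds change, the electronic energy at B3LYP-D3(BJ)/def2-SVP in the gas phase stands at 3.5 kcal/mol above the complex of the two partners; C3-C4 is 2.83 Å long (bond order 0.03), S8-C5 is 2.85 Å long (0.12).

Now look for the top of the climb. The transition state lies at 43% of the stretch of the path in which the bonds change, and judged by how far the bond changes have come, the transition state is early. The height of that saddle point comes out as a barrier of 10.0 kcal/mol in electronic energy above the complex of the two partners at B3LYP-D3(BJ)/def2-SVP in the gas phase. Right beside it stands a barrier of 11.4 kcal/mol in electronic energy above the complex of the two partners at ωB97M-V/def2-TZVP//B3LYP-D3(BJ)/def2-SVP in the gas phase.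

Return now to the two new bonds, and take each one by its own progress. C3-C4 reaches half of its change at 61% of the stretch of the path in which the bonds change. S8-C5 reaches half of its change at 52% of that stretch. Seen along the whole path, the path has a single stage.

Past the transition state, keep your eye on the same two gaps, which now lie inside the forming ring. 98% into the stretch of the path in which the bonds change, the electronic energy at B3LYP-D3(BJ)/def2-SVP in the gas phase stands at 21.7 kcal/mol below the complex of the two partners; C3-C4 is 1.64 Å long (bond order 0.87), S8-C5 is 1.99 Å long (0.92). The point at 98% of that stretch is not the path's end: its energy stands 7.6 kcal/mol above the minimum at the product end of the path. The step has a -29.3 kcal/mol reaction energy in electronic energy between the minima at the two ends of the path at B3LYP-D3(BJ)/def2-SVP in the gas phase. This step's reaction energy is better taken from ωB97M-V/def2-TZVP, which on the same geometries gives -40.2 kcal/mol.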